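Look at the board with me: `C[S@:7](=[O:9])[CH2:6][CH2:8]CCl>>C[S:7][OH:9].ClC[CH:8]=[CH2:6]`. Which groups sit on the reacting atoms? S7 bears a methyl group and O9, and its configuration is drawn explicitly; C8 bears a chloromethyl group. As drawn, from left to right, this step is a sulfoxide syn elimination.

On the left you have one molecule, a sulfoxide with a three-carbon chain that ends in chlorine: C6 is the methylene carbon on sulfur, and C8 is the methylene carbon beside it. On the right you have two molecules. One is `C[S:7][OH:9]`, in which sulfur keeps its methyl group and O9 carries the former H8. The other is `ClC[CH:8]=[CH2:6]`, allyl chloride, with C6 as the terminal methylene carbon of the alkene. What is new on the product side? H8-O9 forms. What is gone? H8-C8 breaks, and C6-S7 breaks. C8-C6 rises to a double bond. The sulfur-oxygen link, drawn double on the left, is drawn single on the right, and the sulfur on the right is drawn with no configuration.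

In this class one molecule becomes two; both reaction energies are differences between the separate, relaxed molecules of the two sides, product side less reactant side; a single level serves throughout, B3LYP-D3(BJ)/def2-SVP in the gas phase, for geometries and harmonic frequencies too; 298.15 K, every species an ideal gas at 1 atm. The correction of this step is -15.1 kcal/mol: its reaction energy is 14.0 kcal/mol in electronic energy and -1.1 kcal/mol in free energy. By itself the entropy term is -12.9 kcal/mol: each of the two products has translation and rotation of its own, where the one reactant had a single share; beside the entropy term stands -2.2 kcal/mol of zero-point energy and thermal enthalpy. Class aside, over 8,144 computed steps in which one molecule becomes two, none larger than 24 non-hydrogen atoms, the corrections centre on a median of -15.1 kcal/mol, with four in five between -17.1 kcal/mol and -13.3 kcal/mol; for a step whose class is not counted, that gives: electronic reaction energy less 15.1 kcal/mol, margin 2.0 kcal/mol. That margin comes from the steps counted, most of which lose a small molecule, and does not hold for every class: many steps that split a molecule take off about 18 kcal/mol. Among 93 counted steps of this class the median correction is -15.5 kcal/mol; -17.1 kcal/mol to -14.4 kcal/mol holds four in five; this step's own correction lies inside that range. To estimate the reaction energy in free energy of a further step of this class, take 15.5 kcal/mol off its electronic reaction energy and allow 1.6 kcal/mol (how far that range reaches from its median); a margin here is on the correction alone, not on the reaction energy's own accuracy. On this step the rule by the count of molecules gives -1.1 kcal/mol, which is the computed value to the tenth. Worked with the class's median, 14.0 kcal/mol less 15.5 kcal/mol comes to -1.5 kcal/mol, 0.4 kcal/mol from the computed -1.1 kcal/mol, inside the class's margin of 1.6 kcal/mol; the nearer estimate is the coarser one. Oxidised sulfur needs a larger basis than def2-SVP. B3LYP-D3(BJ)/def2-SVP puts this step's electronic reaction energy too low: on the same geometries ωB97M-V/def2-TZVP gives +20.1 kcal/mol. In free energy that makes +5.0 kcal/mol, which is uphill, not downhill.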